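`[CH2:8]=[N+:5]=[N-:2].C[Si](C)(C)/[CH:6]=[CH:3]/C>>C[Si](C)(C)[C@@H:6]1[CH2:8][N:5]=[N:2][C@H:3]1C`

`[CH2:8]=[N+:5]=[N-:2].C/[CH:6]=[CH:3]/C>>C[C@H:6]1[CH2:8][N:5]=[N:2][C@@H:3]1C`

As drawn, from left to right, either reaction is a 1,3-dipolar cycloaddition of a diazo compound to an alkene.

What stays the same in the trimethylsilyl member and the methyl member is the diazomethane: a chain of three atoms, with the carbon C8 double-bonded to the central nitrogen N5, which carries the plus charge, and N5 double-bonded to the end nitrogen N2, which carries the minus charge. The partner in each is an alkene drawn trans, with a double bond between C6 and C3 and a methyl group on C3. Two bonds form, C8-C6 and N2-C3, so the carbon end of the diazomethane goes to C6 and its end nitrogen goes to C3. C8-N5 drops to a single bond, and C6-C3 drops to a single bond. No atom is lost from either reaction. The one group that changes sits on C6: the trimethylsilyl member has a trimethylsilyl group there, joined through its silicon, and the methyl member has a methyl group. C6 gains a bond, so the changed group stands directly on a reacting atom. Each product is a pyrazoline, a five-membered ring running C6, C8, N5, N2, C3, with a double bond between N5 and N2 and no formal charges.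

All barriers here are electronic energies in the gas phase; both members' barriers are counted from the separated molecules; no structure is optimised anew for either level: the geometries are those of B3LYP-D3(BJ)/def2-SVP; a gap is called only where it is larger than 1.0 kcal/mol. At M06-2X/def2-TZVP the calculation gives 17.4 kcal/mol for the trimethylsilyl member and 20.2 kcal/mol for the methyl member: the two lie 2.8 kcal/mol apart, and the trimethylsilyl member has the lower barrier. At ωB97M-V/def2-TZVP one finds a barrier of 16.0 kcal/mol for the trimethylsilyl member and of 19.0 kcal/mol for the methyl member, a gap of 3.0 kcal/mol with the trimethylsilyl member as the lower. Going from M06-2X/def2-TZVP to ωB97M-V/def2-TZVP, the barrier of the trimethylsilyl member moves by -1.4 kcal/mol, that of the methyl member by -1.2 kcal/mol; the gap between the two, counted as the methyl member's barrier less the trimethylsilyl member's, changes from +2.8 kcal/mol to +3.0 kcal/mol, by 0.2 kcal/mol. Across 133 counted pairs of 152 reactions in this class, 1.2 kcal/mol is the median size of a barrier's move and 0.3 kcal/mol that of a gap's; eight of ten gaps move by 0.6 kcal/mol or less; the order that is called at M06-2X/def2-TZVP, in 110 pairs, stands at ωB97M-V/def2-TZVP in 109, is turned round in none and is too close to call in 1; this pair is among those counted. As for a further pair of this class, the estimate of the gap at ωB97M-V/def2-TZVP is the gap at M06-2X/def2-TZVP, to within 0.6 kcal/mol in eight cases of ten; a barrier by itself moves by 1.2 kcal/mol in the median, at least twice as far as a gap (0.3 kcal/mol); these numbers are on the change of level alone, not on how true either level is. Worked on this pair: a move of 0.2 kcal/mol, within the allowance of 0.6 kcal/mol; the order of the two holds, with the trimethylsilyl member the lower at M06-2X/def2-TZVP as at ωB97M-V/def2-TZVP.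

How often such an estimate holds was counted on some computed cases of the class; for further cases it may hold less often.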